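How far along its path does the saddle point lie when this peracid passes an oxygen atom to this alkene?

Start at the reactant end of the path, before any bond has started to change, with both molecules still as they stand on the left of the arrow: `C[C:4](C)=[CH2:10].FC(F)(F)[C:2](=[O:6])[O:9][OH:7]>>C[C:4]1(C)[CH2:10][O:7]1.FC(F)(F)[C:2]([OH:6])=[O:9]`. The step drawn here, read from left to right, is an epoxidation of an alkene by a peracid (the Prilezhaev reaction).

Take the alkene, `C[C:4](C)=[CH2:10]`, to begin with. It has one carbon-carbon double bond, C10-C4. C10 is a methylene end, carrying two hydrogens. C4 carries two methyl groups, so the two ends of the double bond bear different groups.

Now the peracid, `FC(F)(F)[C:2](=[O:6])[O:9][OH:7]`. Its reacting atoms form a chain that runs O6, C2, O9, O7, H7. C2 is the carbonyl carbon: it is double-bonded to O6, single-bonded to O9, and it bears a trifluoromethyl group. O9 and O7 make up the peroxide link, and O7 is the outer oxygen, the one that carries H7.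

Read across the arrow and count what changes. O7 moves from the peracid to the alkene, and H7 moves from O7 to O6. In the same step, three bonds form: C10-O7, C4-O7 and H7-O6. Two bonds break: O7-H7 and O7-O9. Three further bonds change their order. C10-C4 drops to a single bond, O9-C2 rises to a double bond, and C2-O6 drops to a single bond.

Then look at the right of the arrow. One product, `C[C:4]1(C)[CH2:10][O:7]1`, holds a ring of three atoms, C4, C10 and O7, with the two methyl groups still on C4 and the two hydrogens still on C10. The other product, `FC(F)(F)[C:2]([OH:6])=[O:9]`, is a carboxylic acid: the trifluoromethyl group is still on C2, O9 is now its carbonyl oxygen, and O6 carries the former H7.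

So the groups at the reacting atoms are these: two methyl groups on C4, two hydrogens on C10, and a trifluoromethyl group on C2, the carbon joined to both O6 and O9.

How far a bond has come means the share that it has made of its change in Wiberg bond order between the path's two ends; energies are electronic, at B3LYP-D3(BJ)/def2-SVP, in the gas phase, counted from the complex of the two partners. 12.4 kcal/mol up to the saddle point, -61.3 kcal/mol from end to end of the path. At the saddle point C10-O7 measures 2.12 Å (bond order 0.29), C4-O7 measures 2.22 Å (bond order 0.20), H7-O6 measures 1.75 Å (bond order 0.11), O7-H7 measures 1.00 Å (bond order 0.75) and O7-O9 measures 1.78 Å (bond order 0.56). The 120 steps of its class, computed alike, have a median of 28% for how far the several forming and breaking bonds have come at the saddle point, and eight of ten lie between 23% and 32%; here it is 22% on the mean: this step lies at the lower edge of that span, within a point of its end. Cut in two at their median reaction energy, -52.6 kcal/mol, these steps part so: the more downhill half has its saddle points at a median of 27%, the other half at 29%: in this class the bonds have come less far at the saddle points of the more downhill steps; this step is of the more downhill half. Beside two other classes computed alike, from the most downhill on, each with its median reaction energy and the median of how far the bonds have come at its saddle points: this step's class, 120 steps: -52.6 kcal/mol, 28%; a transfer of two hydrogens from formic acid to an imine, drawn as one step, 37 steps: -17.3 kcal/mol, 50%; a 1,5-electrocyclisation of a vinyldiazo compound to a 3H-pyrazole, 58 steps: -2.4 kcal/mol, 41%. Eight of ten or more of the steps of this step's class keep within 5 points of its median; allow for as much on a next step of the class; less far the more downhill that next step is. At the more reliable ωB97M-V/def2-TZVP the median reaction energy for the 1,5-electrocyclisation of a vinyldiazo compound to a 3H-pyrazole would be about -9 kcal/mol in place of -2.4 kcal/mol.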